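`c1co[c:3]([N+:8]#[C-:5])n1`

A: C3 is the ring carbon set between the ring oxygen and the ring nitrogen, and it carries the isocyano group through N8, with C5 at the free end of that group: `c1co[c:3]([N+:8]#[C-:5])n1>>c1co[c:3]([C:5]#[N:8])n1`.

B: What else sits on the ring?

A: The ring counts five atoms, one oxygen, one nitrogen and three carbons, and the two carbons that carry no group each bear one hydrogen.

B: And on the right of the arrow?

A: The same ring now carries a cyano group, joined to C3 through C5, and N8 is the free end.

B: So the two atoms of the group have traded places at the ring?

A: Yes, and the atoms on the two sides of the arrow are the same, so one molecule becomes its isomer, with no partner drawn. No hydrogen moves: each stays on its carbon as drawn.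

B: Which bonds have to change?

A: C3-N8 breaks and C3-C5 forms.

B: What of the link between C5 and N8?

A: It is drawn as a triple bond on both sides, and those two atoms stay joined in both drawings. The reactant as drawn has a formal plus on N8 and a formal minus on C5, and the product is drawn with no formal charges.

B: Does the ring itself take part in the drawn change?

A: Its atoms and its ring bonds are drawn alike on both sides. C3 is the one ring atom whose partner outside the ring differs.

B: How high is the saddle point between the two ends, then?

A: Each number in a solvent rests on single points at the gas-phase geometries, in electronic energy at B3LYP-D3(BJ)/def2-SVP, and is set against the gas phase; the barrier is counted from the minimum at the reactant end of the path; up to 0.5 kcal/mol counts as about the same.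

A: The calculation finds a barrier of 40.1 kcal/mol in the gas phase for this change of attachment at C3.

B: Acetonitrile raises the barrier by 0.5 kcal/mol in the conductor-like model and raises it by 0.1 kcal/mol in SMD: both count as about the same as in the gas phase.

A: Toluene raises the barrier by 0.3 kcal/mol in the conductor-like model and raises it by 0.3 kcal/mol in SMD: both count as about the same as in the gas phase.

B: Acetonitrile and toluene leave the barrier about where the other does, 0.2 kcal/mol apart, both in the conductor-like model.

A: The ring oxygen and the ring nitrogen flank C3 on both sides of the arrow.

B: By charge is meant the IAO charge.

A: The labelled atoms are C3, the ring carbon, and N8 and C5, the two atoms of the group; at them C3-N8 breaks and C3-C5 forms.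

B: At the transition state the labelled atoms bear about as much charge, signs aside, as at the reactant end of the path.

A: Of every 100 steps computed alike whose labelled atoms bear about as much charge, signs aside, at the transition state, acetonitrile in the conductor-like model lowers the barrier in 51, leaves it about the same in 33 and raises it in 16: this step is one of the 33 with about the same barrier; in SMD acetonitrile leaves this step's barrier about the same.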